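`Cc1cc(C)nc(SCC(=O)N(C[CH:3]=[CH2:2])c2ccc([S@@+]([O-])c3ccccc3)c[c:8]2)n1`

The bonds to watch are C2-C8 and C2-C3, in this reaction: `Cc1cc(C)nc(SCC(=O)N(C[CH:3]=[CH2:2])c2ccc([S@@+]([O-])c3ccccc3)c[c:8]2)n1>>Cc1cc(C)nc(SCC(=O)N2C[CH:3][CH2:2][c:8]3cc([S@@+]([O-])c4ccccc4)ccc32)n1`. C2-C8 forms. Nothing is drawn as breaking. C2-C3 falls to a single bond.

What sits on these atoms? C8 is the radical carbon of the aryl ring, next to the ring carbon that bears nitrogen. C2 is the terminal methylene of the allyl group on that same nitrogen, and C3 is its neighbour, the inner alkene carbon. The nitrogen also carries an acyl group, whose methylene is bonded to a sulfur atom on a dimethylpyrimidine ring. A phenylsulfinyl group stands on the aryl ring, across from the nitrogen. In the product, C3 bears the radical.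

In kind, the step is a six-membered ring closure by an aryl radical onto an allyl group.

So what do you ask of the transition state? How far apart are C2 and C8 there, and how much of the double bond between C2 and C3 is left? The allyl group shows C2-C3 measuring 1.32 Å in the path's first minimum. The calculation places C2-C8 at 2.31 Å at the saddle point, next to C2-C3 at 1.35 Å in the transition structure.

How high does the barrier lie, then? For the energies, the scale is gas-phase free energy (Grimme's treatment of low modes, 1 atm and 298 K), from the reactant-side minimum. Geometries and energies rest on OrbMol v2, a neural network potential. For this step you get a barrier of 7.1 kcal/mol. The path started from one starting conformer.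

And what does the product look like? The computed structure has C2-C8 of length 1.51 Å at the path's end, with a C2-C3 separation of 1.50 Å at the end of the path. Where does that leave you in energy? The step comes out with a -34.8 kcal/mol reaction energy, between the minima at either end. The potential was built to copy ωB97M-V with def2-TZVPD.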